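For the step `C[Si](C)(C)/[C:7]([CH:3]=[CH2:2])=[CH:1]/[C:4](C)=[C:6]=O>>C[Si](C)(C)[C:7]1=[CH:3][CH2:2][C:6](=O)[C:4](C)=[CH:1]1`, how far along its path does the saddle point lie, and where does that place the step among the steps of its class?

A trimethylsilyl group sits on C7 and a methyl group sits on C4, and C4 is the direct neighbour of C6, the ketene carbon. C6 carries a double bond to oxygen and has C4 as its one carbon neighbour. At the other end of the chain stands C2, a methylene end with two hydrogens, and its neighbour C3 carries one hydrogen. C1, which lies between the two substituted carbons C7 and C4, also carries one hydrogen. The reactant `[CH2:2]=[CH:3]/[C:7](=[CH:1]\[C:4](C)=[C:6]=O)[Si](C)(C)C` is therefore an open chain of six carbons, running C2, C3, C7, C1, C4, C6, with three carbon-carbon double bonds: C3-C2, C1-C7 and C6-C4. The double bond C1-C7 is drawn with C3 and C4 on the same side, and the silicon on the side opposite C4.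

As drawn, from left to right, this step is a six-electron ring closure of a dienylketene to a cyclohexa-2,4-dienone.

The product `C[C:4]1=[CH:1][C:7]([Si](C)(C)C)=[CH:3][CH2:2][C:6]1=O` is a six-membered ring of those same six carbons. One bond forms: C6-C2, and it closes the ring. As drawn, the other changes are changes of bond order among the chain atoms. C6-C4 drops to a single bond. C1-C7 drops to a single bond. C3-C2 drops to a single bond. C4-C1 rises to a double bond. C7-C3 rises to a double bond. The carbon-oxygen double bond stays in place, so C6 becomes a ring ketone carbon bonded to C2 and C4. C2 becomes the ring methylene between C3 and C6. The methyl group stays on C4, now a ring carbon next to the ketone carbon and double-bonded to C1. The trimethylsilyl group stays on C7, now a ring carbon double-bonded to C3. The new bond thus joins the ketene carbon, flanked by the methyl-bearing C4, to the methylene end, two atoms away from the silyl-bearing C7.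

Counted from the minimum at the reactant end of the path, the energies are electronic, at B3LYP-D3(BJ)/def2-SVP in the gas phase; how far a bond has come is measured by the share made of its change in Wiberg bond order from end to end of the path. This step's barrier is 6.2 kcal/mol and its reaction energy -33.5 kcal/mol. The saddle point has C6-C2 at 2.23 Å (bond order 0.27). The 138 steps of its class, computed alike, have a median of 27% for how far the forming bond has come at the saddle point, and eight of ten lie between 25% and 29%; here it is 26%: this step lies at the lower edge of that span, within a point of its end. Halved at the median of their reaction energies, -29.2 kcal/mol, these steps show a median of 25% at the saddle points of the more downhill half and of 28% in the other half: in this class the bonds have come less far at the saddle points of the more downhill steps; this step is of the more downhill half. Three classes computed alike, in the order of their median reaction energies, each with that median and with the median of how far the bonds have come at its saddle points: a gas-phase shift of a hydrogen from oxygen to silicon within the Lewis adduct of a silylene with a single water or alcohol molecule, the second half of the insertion into the O-H bond, 99 steps: -55.3 kcal/mol, 60%; this step's class, 138 steps: -29.2 kcal/mol, 27%; a Diels-Alder reaction of an azine with an alkene, 221 steps: -6.9 kcal/mol, 42%. A next step of this step's class has 2 points to allow for around the class's median: eight of ten or more of its steps keep within that; less far the more downhill that next step is. At the more reliable ωB97M-V/def2-TZVP the median reaction energy for the Diels-Alder reaction of an azine with an alkene would be about -13 kcal/mol in place of -6.9 kcal/mol.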